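The methyl member: `C/[N+:9]([CH2-:3])=[CH:1]/C.CC(=O)O[CH:2]=[CH2:6]>>CC(=O)O[C@H:2]1[C@H:1](C)[N:9](C)[CH2:3][CH2:6]1`

The acetyl member: `CC(=O)/[CH:1]=[N+:9](/C)[CH2-:3].CC(=O)O[CH:2]=[CH2:6]>>CC(=O)O[C@H:2]1[C@H:1](C(C)=O)[N:9](C)[CH2:3][CH2:6]1`

Taken from left to right as drawn, each of the two reactions is a 1,3-dipolar cycloaddition of an azomethine ylide to an alkene.

Swap one group and one reaction turns into the other: C1 carries a methyl group in the methyl member and an acetyl group in the acetyl member. On the left-hand side of each reaction stand two separate molecules. One is the azomethine ylide, with a double bond from C1 to N9, a positive charge on N9, and C3 as a negatively charged methylene end on N9. The other is the alkene, with C2 bearing an acetoxy group and double-bonded to C6, a methylene end. On the right-hand side stands one neutral molecule, a five-membered ring that runs C1, C2, C6, C3, N9 and back to C1. Two bonds form in each reaction: C1-C2 is a new bond and C3-C6 is a new bond. C1-N9 drops to a single bond, C2-C6 drops to a single bond, and both charges are gone. The changed group sits directly on C1, an atom whose bonds change: on the left-hand side C1 is a carbon of the double bond to N9, and on the right-hand side it is a ring carbon bonded to N9 and C2.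

The reaction energies compared are electronic ones, for the gas phase; which member has the lower, that is the more negative, reaction energy is said only for differences above 1.0 kcal/mol; both reaction energies are defined alike: the difference between the separate, relaxed molecules of the two sides, with the left-hand side subtracted; the structures of reactants and products were optimised once, at B3LYP-D3(BJ)/def2-SVP, and both levels use them. At M06-2X/def2-TZVP, -67.3 kcal/mol is computed as the reaction energy of the methyl member, -53.7 kcal/mol as that of the acetyl member; the difference comes to 13.6 kcal/mol, and the lower value belongs to the methyl member. Taken at ωB97M-V/def2-TZVP, the reaction energy is -71.3 kcal/mol in the methyl member's case and -58.2 kcal/mol in the acetyl member's; the two differ by 13.1 kcal/mol, with the methyl member the lower. On paper, the acetyl member's reaction forwards and the methyl member's backwards add up to an exchange, whose energy is the acetyl member's reaction energy less the methyl member's. On going from M06-2X/def2-TZVP to ωB97M-V/def2-TZVP the reaction energy of the methyl member shifts by -4.0 kcal/mol, the one of the acetyl member by -4.5 kcal/mol; the difference between the two changes by 0.5 kcal/mol, from +13.6 kcal/mol to +13.1 kcal/mol. For this class the count runs over 603 pairs, which draw on 487 reactions: by size, reaction energies shift by 4.4 kcal/mol in the median and differences change by 0.3 kcal/mol; eight in ten differences change by no more than 0.7 kcal/mol; for the 473 pairs that can be ranked at M06-2X/def2-TZVP, the ranking at ωB97M-V/def2-TZVP is the same in 445, reversed in none and too close to call in 28; this pair was itself counted for the class. For a pair of the class that was not counted, estimate the difference at ωB97M-V/def2-TZVP by the one at M06-2X/def2-TZVP; eight times out of ten the two lie within 0.7 kcal/mol; of the 473 ranked pairs the ranking survives in 445; for a single reaction energy the median shift is 4.4 kcal/mol: at least twice a difference's 0.3 kcal/mol; what is measured is the change of level, not the error of either level. This pair's own difference changes by 0.5 kcal/mol between the two settings, within the rule's 0.7 kcal/mol; at M06-2X/def2-TZVP as at ωB97M-V/def2-TZVP, the lower reaction energy belongs to the methyl member.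

How often such an estimate holds was counted on some computed cases of the class; for further cases it may hold less often.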